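The forecaster could see the two structures, the bonds that change, the level and the medium, and it could see no number of the calculation. The reaction as drawn is `o1[cH:6][cH:1][cH:8][cH:5]1.NC(=O)[CH:9]=[CH2:4]>>NC(=O)[C@@H:9]1[C@H:5]2O[C@H:6]([CH:1]=[CH:8]2)[CH2:4]1`.

As drawn, from left to right, this step is a Diels-Alder reaction. Partner A is `[cH:8]1[cH:1][cH:6]o[cH:5]1`, which bears C1, C5, C6 and C8, and partner B is `[CH2:4]=[CH:9]C(N)=O`, which bears C4 and C9. In partner A, C6 and C5 flank the ring oxygen, and C1 and C8 lie between them. In partner B, C9 bears the carbamoyl group and C4 is the methylene end. Two bonds form, C6-C4 and C5-C9. C1-C8 rises to a double bond and C4-C9 drops to a single bond, and in the product the oxygen bridges C5 and C6.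

How high should the barrier be? The forecaster judged partner A a poor diene because the ring would have to sacrifice its stabilization. It thought partner B only a mildly activated dienophile. The forecaster also reasoned that bringing two molecules together would cost free energy, and it inferred a figure for the barrier from all this.

What should the two new bonds look like? The forecaster argued that they should be unequal for an unsymmetrical dienophile. It mistook C4 for the more nucleophilic end, though the carbamoyl group makes C4 the electrophilic end, and it reasoned that C6-C4 should be the shorter bond at the transition state.

And the look of the transition state? The forecaster reasoned that the ring's lost stabilization and a reaction close to thermoneutral would make it fairly advanced, and it pictured a central one.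

Now the calculation, and the height of the climb. Unless something else is named, an energy here is a free energy (harmonic, 1 M) at ωB97X-D/def2-SVP on geometries from B3LYP-D3(BJ)/def2-SVP in the gas phase and a barrier is counted from the separated molecules. Electronic energy comes first, with a barrier that comes to 15.0 kcal/mol in electronic energy above the separated molecules at B3LYP-D3(BJ)/def2-SVP in the gas phase. In free energy, the barrier in free energy (harmonic, 1 M) above the separated molecules in the gas phase, always with the saddle point and the minima on both sides as optimised at B3LYP-D3(BJ)/def2-SVP, comes to 27.3 kcal/mol at B3LYP-D3(BJ)/def2-SVP, 30.7 kcal/mol at B3LYP-D3(BJ)/def2-TZVP, 30.3 kcal/mol at M06-2X/def2-TZVP, 32.5 kcal/mol at ωB97X-D/def2-TZVP and 29.4 kcal/mol at ωB97X-D/def2-SVP. The blind forecast of 27.0 kcal/mol for the barrier in free energy (harmonic, 1 M) above the separated molecules at ωB97X-D/def2-SVP//B3LYP-D3(BJ)/def2-SVP in the gas phase came out 2.4 kcal/mol too low.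

What does each partner pay in distortion at the saddle point? The electronic distortion energy of partner A at B3LYP-D3(BJ)/def2-SVP in the gas phase, 21.4 kcal/mol, is larger than that of partner B, 13.2 kcal/mol. Set against this stands an electronic interaction energy of -19.5 kcal/mol between the two distorted partners at the transition state at B3LYP-D3(BJ)/def2-SVP in the gas phase.

Which pair of frontier orbitals lies closer? The gap from the HOMO of partner A to the LUMO of partner B at B3LYP-D3(BJ)/def2-SVP, 5.3 eV, is smaller than the gap from the HOMO of partner B to the LUMO of partner A at B3LYP-D3(BJ)/def2-SVP, 7.1 eV.

Next come the distances, bond by bond. The optimised saddle point has a C6-C4 distance of 1.95 Å at the transition state. The forecast of 2.16 Å for C6-C4 came out 0.21 Å too long.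

The second new bond is C5-C9, and the same structure has a C5-C9 distance of 2.31 Å. The forecast of 2.42 Å for C5-C9 came out 0.11 Å too long, which counts as a hit.

For comparison, the finished ring system has a C6-C4 distance of 1.57 Å at the product end of the path and a C5-C9 distance of 1.59 Å.

How far have the bonds come at the saddle point? The path has a single stage. By bond order is meant the Wiberg bond order in the IAO basis, by charge the IAO charge, at B3LYP-D3(BJ)/def2-SVP. The two new bonds stand at a C6-C4 bond order of 0.54 at the transition state and a C5-C9 bond order of 0.33. Inside partner A the calculation shows a C1-C8 bond order of 1.56, a C6-C1 bond order of 1.25 and a C8-C5 bond order of 1.32. Partner B has a C4-C9 bond order of 1.38.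

Expressed as progress, C6-C4 stands at 55% of its change in bond order, and C5-C9 stands at 35% of its change in bond order. The two forming bonds have made 45% of their change in bond order on average. The blind forecast that the transition state would be central holds: this is a central transition state.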